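How high is the barrier in this reaction, `C1(C(C)C)=CC[C@H](CS(=O)(=O)c2nc3ccccc3s2)[C@]12[CH2:5]CC(=O)C=C2.[O:6][N:1]1C(=O)c2ccccc2C1=O>>O=C1C[CH:5][C@@]2(C(=CC[C@@H]2CS(=O)(=O)c2sc3ccccc3n2)C(C)C)C=C1.C1([N:1]([OH:6])C(c2c1cccc2)=O)=O`, and what lengths do the changing bonds reach at the saddle point?

On first seeing these structures, the forecaster judged C5 to be a plain ring methylene, not allylic and not alpha to the carbonyl. The forecaster pictured a plain secondary alkyl radical at C5 with no conjugation to the enone. It reasoned that the carbon-hydrogen bond there would be about as strong as in a cycloalkane. It argued that the oxygen-hydrogen bond in the hydroxyphthalimide would be weaker, so the step should be clearly endothermic. The forecaster thought that the ketone and the sulfonyl group would withdraw electron density. That should mismatch the electrophilic oxyl and disfavour a polarised transition state. The forecaster concluded that this deactivation would push the barrier above that of an unactivated secondary site. An endothermic transfer should have a late transition state. The forecaster inferred that the hydrogen would sit nearer the oxygen than the carbon, and it guessed a length for each of the two bonds. The forecaster was given the drawings, the bonds that change, the method and the questions, and no number.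

Now to what the drawing shows. In the reactants H5 is bonded to C5, and O6 is bonded to N1. The C5-H5 bond breaks and H5-O6 forms. This is a hydrogen atom transfer to the phthalimide N-oxyl radical.

For the energies, barriers count from the complex of the two partners, as gas-phase electronic energy. Both energies and geometries were produced by a neural network potential, OrbMol v2. The potential imitates ωB97M-V with def2-TZVPD. Every electronic energy carries a correction from a small network trained on related steps at the potential's target DFT level.

Take the height of the step next: the calculation arrives at a barrier that comes to 25.3 kcal/mol. The blind guess of 20.0 kcal/mol for the barrier came out 5.3 kcal/mol too low. The same step carries a 16.4 kcal/mol reaction energy from the first minimum to the last, where the products lie together as one complex. The barrier counts from one arrangement and conformer of the partners, and a lower one is not ruled out.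

Now the lengths, beginning with the nitrogen-oxygen bond of the oxyl: the optimised structures have an N1-O6 length of 1.25 Å at the start of the path, then N1-O6 at 1.33 Å at the transition state, then N1-O6 at 1.37 Å at the product end of the path. On the carbon side we have C5-H5 of length 1.09 Å at the reactant end, and next C5-H5 at 1.34 Å at the saddle. The forecast of 1.33 Å for C5-H5 proved 0.01 Å too short. Across on the oxygen side there is H5-O6 at 0.98 Å at the product end, and next H5-O6 at 1.20 Å at the transition state. The forecast of 1.20 Å for H5-O6 proved right to the printed digit. The electronic energies include no zero-point energy, while a hydrogen moves in this step.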